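`c1ccc([N+:2](=[CH2:1])[O-:6])cc1.C[CH:7]=[CH2:4]`

Look at the ring of five atoms in which the bonds change: C1, N2, O6, C7 and C4. You have it here for the phenyl member, `c1ccc([N+:2](=[CH2:1])[O-:6])cc1.C[CH:7]=[CH2:4]>>C[C@H:7]1[O:6][N:2](c2ccccc2)[CH2:1][CH2:4]1`, and here for the ethyl member, `CC[N+:2](=[CH2:1])[O-:6].C[CH:7]=[CH2:4]>>CC[N:2]1[CH2:1][CH2:4][C@H:7](C)[O:6]1`. What can you read straight off these drawings? C1 is the methylene end of the dipole and O6 is its oxygen, while C4 and C7 are the two carbons of the alkene, with the methyl group on C7. Two bonds form, C1-C4 and O6-C7, and the ring closes on them. C1-N2 drops to a single bond, and C4-C7 drops to a single bond.

Now, what has been changed? One group, the one on N2: phenyl in one member, ethyl in the other. N2 forms no new bond. It stands next to C1 and next to O6, the two atoms of the dipole that do.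

That leaves you with three questions. What does this one change do to the barrier? What does the transition state of each member look like? Where does each step end?

Before any energy, you need the convention: unless the sentence names something else, read every energy as electronic energy at ωB97M-V/def2-TZVP on geometries from B3LYP-D3(BJ)/def2-SVP in the gas phase and every barrier as measured from the separated molecules. Take the barrier, then. Going from the phenyl member to the ethyl member raises the barrier in electronic energy above the separated molecules at ωB97M-V/def2-TZVP//B3LYP-D3(BJ)/def2-SVP in the gas phase by 3.1 kcal/mol, from 8.2 kcal/mol to 11.3 kcal/mol.

Turn now to the transition states. Where on the path does each one stand? The transition state is early in both members.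

Next, the bonds, and here you need the yardstick: the bond orders are of Wiberg's kind, in the IAO basis, at B3LYP-D3(BJ)/def2-SVP. N2 is bonded to C1, and the new bond at that atom is C1-C4. N2 is bonded to O6 as well, and the new bond there is O6-C7. How far has each of them come in the two members, and how evenly do they change? The two members are about the same in the mean share of their change in bond order that the two forming bonds have made, the share of its change in bond order that C1-C4 has made, the share of its change in bond order that O6-C7 has made and the synchronicity, all at the transition state.

What about the end of the path? The products are `C[C@@H]1CCN(c2ccccc2)O1` and `CCN1CC[C@H](C)O1`, each with a ring of five atoms. Set the two steps side by side: the reaction energy in electronic energy between the separate, relaxed molecules of the two sides at ωB97M-V/def2-TZVP//B3LYP-D3(BJ)/def2-SVP in the gas phase for the ethyl member, -35.9 kcal/mol, is higher than that for the phenyl member, -41.0 kcal/mol.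

Finally, go back to the barrier once more: the barrier in electronic energy above the separated molecules at B3LYP-D3(BJ)/def2-SVP in the gas phase for the ethyl member, 6.1 kcal/mol, is higher than that for the phenyl member, 2.7 kcal/mol.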